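`[H]/N=[C:2](C)\[C:7](O)=[C:9](\C)[O:3]C`

How far is the barrier of this step corrected, and what margin do I keep on a further step of its kind?

The ring in which the bonds change has four atoms at the saddle point, C2, C7, C9 and O3, and the step that holds it is `[H]/N=[C:2](C)\[C:7](O)=[C:9](\C)[O:3]C>>[H]/N=[C:2](/C)[O:3]C.C[C:9]#[C:7]O`. This step is classed by the bonds that change in it: a carbon-oxygen bond forms, a carbon-carbon bond breaks, a carbon-oxygen bond breaks and a carbon-carbon double bond becomes a triple bond; the other members are steps that start from one molecule, taken from a public data set and computed anew, that share this pattern. Of a structure only the changing bonds, and which of them have an atom in common, decide on membership; 10 non-hydrogen atoms is the largest member's size.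

Let us read the single starting molecule from one end to the other. Its backbone runs from C2 through C7 to C9 and on to O3, with no ring as drawn. C2 is the carbon of an imine: it has a double bond to a nitrogen that bears a hydrogen, and it also carries a methyl group and the bond to C7. C7 bears a hydroxyl group and has a double bond to C9. C9 bears a methyl group and O3, and O3 carries a methyl group of its own, which makes it the oxygen of a methoxy group.

Now the changes. At O3, C2-O3 forms and C9-O3 breaks, which hands the oxygen from one carbon to the other. Between the carbons, C7-C2 breaks and the chain comes apart into two molecules, while C7-C9 becomes a triple bond. One product is `[H]/N=[C:2](/C)[O:3]C`, in which C2 now bears O3 in the new bond. The other is `C[C:9]#[C:7]O`, with the new triple bond between C7, which bears the hydroxyl group, and C9, which bears the methyl group.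

One level throughout, B3LYP-D3(BJ)/def2-SVP, geometries and harmonic frequencies included; 298.15 K, an ideal gas at 1 atm; in this class one molecule passes through the saddle point; each barrier is taken from the minimum at the reactant end of the path. To reach a free energy of activation the electronic barrier is corrected for zero-point energy, for thermal enthalpy and, through minus the temperature times its change, for entropy. This step's barrier goes from 85.7 kcal/mol in electronic energy to 82.9 kcal/mol in free energy: by -2.8 kcal/mol. In the 78 steps counted for this class the median correction is -3.0 kcal/mol, four in five from -4.5 kcal/mol to -2.0 kcal/mol; this step's correction lies inside that range. Taking 3.0 kcal/mol off the electronic barrier of each of these steps gave the one in free energy to within 1.5 kcal/mol in at least four cases in five: the margin to keep. On this step the rule predicts 82.7 kcal/mol, the calculation finds 82.9 kcal/mol, 0.2 kcal/mol away, inside the margin.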